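`C/[N:4]=[N+:3](\C)[N-:8]c1ccccc1F.Cl[C:9]#[CH:7]>>C[N:4]1[N:3](C)[N:8](c2ccccc2F)[C:9](Cl)=[CH:7]1`

`C/[N:4]=[N+:3](\C)[N-:8]c1c(F)c(F)c(F)c(F)c1F.Cl[C:9]#[CH:7]>>C[N:4]1[N:3](C)[N:8](c2c(F)c(F)c(F)c(F)c2F)[C:9](Cl)=[CH:7]1`

As drawn, from left to right, either reaction is a 1,3-dipolar cycloaddition of an azimine to an alkyne.

In both reactions the alkyne is the same molecule: C9 and C7 are joined by a triple bond, with chlorine on C9 and hydrogen on C7. The azimine has the same three-nitrogen chain in both. N4 bears a methyl group and is double-bonded to N3; N3 bears the second methyl group and a formal positive charge; N8 bears a formal negative charge and an aryl ring. N4 and N8 are the two ends of this chain, and C7 and C9 are the two ends of the alkyne. Two bonds form: N4-C7 and N8-C9. No bond breaks. N4-N3 drops to a single bond, and C7-C9, a triple bond in the alkyne, stands as a double bond in the product. The one group that is changed is the aryl ring on N8, an atom that gains a bond. In the 2-fluorophenyl member this ring carries one fluorine, on the ring carbon next to the one bound to N8. In the pentafluorophenyl member all five remaining ring carbons carry fluorine. Each product is a neutral five-membered ring of N4, N3, N8, C9 and C7, with the methyl groups on N4 and N3, the aryl ring on N8, chlorine on C9 and hydrogen on C7.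

The kind of energy and the level stay the same throughout: electronic energy, at B3LYP-D3(BJ)/def2-SVP; each structure is the one optimised in the gas phase, with the solvent model added by a single-point calculation; the two barriers have the same kind of zero: the separated molecules; a gap is called only where it is larger than 1.0 kcal/mol.

In the gas phase one finds a barrier of 10.7 kcal/mol for the 2-fluorophenyl member and of 12.5 kcal/mol for the pentafluorophenyl member; the gap is 1.8 kcal/mol, and the lower barrier is the 2-fluorophenyl member's.

The 2-fluorophenyl member comes to a barrier of 13.2 kcal/mol in a conductor-like polarizable continuum model of acetonitrile, the pentafluorophenyl member to one of 14.9 kcal/mol: the 2-fluorophenyl member has the lower barrier, by 1.7 kcal/mol.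

Set against the gas phase, the conductor-like model of acetonitrile moves the 2-fluorophenyl member's barrier by +2.5 kcal/mol and the pentafluorophenyl member's by +2.4 kcal/mol; the gap between the two, counted as the pentafluorophenyl member's barrier less the 2-fluorophenyl member's, changes from +1.8 kcal/mol to +1.7 kcal/mol, by 0.1 kcal/mol.

Among 354 counted pairs that 297 reactions of the class form, barriers move by 3.7 kcal/mol in the median, gaps by 1.1 kcal/mol, each taken without its sign; in eight of ten pairs the gap moves by 2.1 kcal/mol at most; 213 of the pairs have a gap that is called in the gas phase: in the conductor-like model of acetonitrile the order is kept in 173 of these, turned round in 2 and too close to call in 38; the class's count takes in this pair too.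

If a further pair of this class is in question, the gap in the gas phase stands for the gap in the conductor-like model of acetonitrile, give or take 2.1 kcal/mol in eight cases of ten; the barriers themselves move at least twice as far: 3.7 kcal/mol in the median against 1.1 kcal/mol; the 2.1 kcal/mol comes from the spread of the gaps' moves and says nothing of the error of the continuum model.

Worked on this pair: a move of 0.1 kcal/mol, within the allowance of 2.1 kcal/mol; the order of the two holds, with the 2-fluorophenyl member the lower in the gas phase as in the conductor-like model of acetonitrile.

How often such an estimate holds was counted on some computed cases of the class; for further cases it may hold less often.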